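The opening thought on seeing `[CH:5]#[N+:2][S-:6].CC[CH:7]=[C:3](C)C>>CC[C@H:7]1[CH:5]=[N:2][S:6][C:3]1(C)C` concerns the chain of three atoms, C5, N2 and S6, and the double bond between C7 and C3. The step drawn here, read from left to right, is a 1,3-dipolar cycloaddition of a nitrile sulfide to an alkene. Partner A is `[CH:5]#[N+:2][S-:6]`, which bears N2, C5 and S6, and partner B is `CC[CH:7]=[C:3](C)C`, which bears C3 and C7. As drawn, C5 carries one hydrogen and a triple bond to N2, N2 bears the positive charge, and S6 bears the negative one. C7 carries an ethyl group and one hydrogen, while C3 carries two methyl groups. Two bonds form, C5-C7 and S6-C3. C7-C3 drops to a single bond, and C5-N2 goes from a triple to a double bond as drawn. The product is a five-membered ring. In that product C7 keeps its ethyl group and C3 keeps its two methyl groups.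

The forecaster reasoned that S6 would bind C3 at a long distance, because a large sulfur atom would form long bonds and would meet the two methyl groups at C3. The forecaster pictured C7 as the less substituted end of the double bond and expected a closer contact between C7 and C5. The forecaster thought of partner A as a reactive, unstabilized dipole. It reasoned that the alkyl groups of partner B would raise its donor ability, and it concluded that both features should keep the barrier down. The forecaster expected a strongly exothermic step, because two new sigma bonds would replace one pi bond and a charge-separated triple bond. It concluded that the transition state should stand early on the path, with both forming bonds still long.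

Now the calculation, and with it the geometry of the saddle point. The optimised structure has a single imaginary frequency of 362i cm-1, and along the path the bonds change in one stage. Of the stretching of the two forming bonds in the imaginary mode, C5-C7 makes up 83%. For the new carbon-carbon bond the optimised structures have C5-C7 at 1.52 Å at the product end of the path and C5-C7 at 2.21 Å at the transition state. The forecast of 2.25 Å for C5-C7 was 0.04 Å too long, which counts as a hit. For the carbon-sulfur bond the corresponding pair is S6-C3 at 1.88 Å at the product end of the path and S6-C3 at 2.95 Å at the transition state. The forecast of 2.60 Å for S6-C3 was 0.35 Å too short.

The charges are IAO charges and the bond orders are of Wiberg's kind, in the IAO basis, at B3LYP-D3(BJ)/def2-SVP. How far have the bonds come at the saddle point? The two forming bonds show a bond order of 0.30 for C5-C7 at the transition state and a bond order of 0.19 for S6-C3. The two bonds inherited from the reactants carry a bond order of 2.23 for C5-N2 and a bond order of 1.59 for C7-C3. C5-C7 has made 30% of its change in bond order, and S6-C3 has made 21% of its change in bond order. On average the two forming bonds stand at 25% of their change in bond order. The blind forecast that the transition state would be early holds: the transition state is early.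

The flow of charge is the next thing to read. Between the partners, partner B has given up 0.08 e of charge at the transition state, and partner A has taken up 0.08 e of charge at the transition state. The sulfur end of the dipole appears as S6 with a charge of -0.10 e at the reactant end of the path and as S6 with a charge of -0.04 e at the transition state.

The energies come next, and their convention comes with them: the level is ωB97M-V/def2-TZVP//B3LYP-D3(BJ)/def2-SVP in the gas phase and the energies are given in electronic energy, unless something else is named; a barrier is counted from the complex of the two partners. Over the whole step the calculation arrives at a -47.6 kcal/mol reaction energy in electronic energy between the minima at the two ends of the path at ωB97M-V/def2-TZVP//B3LYP-D3(BJ)/def2-SVP in the gas phase. The orbitals of the two partners follow, with the HOMO of partner B at -6.3 eV at B3LYP-D3(BJ)/def2-SVP and the LUMO of partner A at -0.7 eV at B3LYP-D3(BJ)/def2-SVP. The other pairing has the HOMO of partner A at -6.3 eV at B3LYP-D3(BJ)/def2-SVP and the LUMO of partner B at 0.6 eV at B3LYP-D3(BJ)/def2-SVP. The gap from the HOMO of partner B to the LUMO of partner A at B3LYP-D3(BJ)/def2-SVP, 5.7 eV, is smaller than the gap from the HOMO of partner A to the LUMO of partner B at B3LYP-D3(BJ)/def2-SVP, 6.9 eV.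

Reaching the geometry of the saddle point takes energy in both partners. The electronic distortion energy of partner A at B3LYP-D3(BJ)/def2-SVP in the gas phase, 13.5 kcal/mol, is larger than that of partner B, 7.8 kcal/mol. In that geometry the partners also feel each other, through an electronic interaction energy of -14.6 kcal/mol between the two distorted partners at the transition state at B3LYP-D3(BJ)/def2-SVP in the gas phase. The 13.5 kcal/mol of electronic energy to distort partner A, the 7.8 kcal/mol of electronic energy to distort partner B and the electronic interaction energy of -14.6 kcal/mol between them add up to the barrier of 6.7 kcal/mol in electronic energy above the separated molecules at B3LYP-D3(BJ)/def2-SVP in the gas phase. Last comes the height of the path as the convention counts it, a barrier of 16.6 kcal/mol in electronic energy above the complex of the two partners at ωB97M-V/def2-TZVP//B3LYP-D3(BJ)/def2-SVP in the gas phase. The blind forecast of 13.0 kcal/mol for the barrier in electronic energy above the complex of the two partners at ωB97M-V/def2-TZVP//B3LYP-D3(BJ)/def2-SVP in the gas phase was 3.6 kcal/mol too low.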